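In `[H]/N=[C:8](\C)[C:5](=C)[N:6]=[CH2:7]>>[H]/N=[C:8](\C)[N+:6](=[CH2:7])[C-:5]=C`, the bond to be made is C8-N6 and the bond to be broken is C5-C8. The bonds that change in this step: a carbon-nitrogen bond forms and a carbon-carbon bond breaks; the members of its class, steps that start from one molecule, drawn from two public data sets and recomputed here, share this pattern. The class takes in which changing bonds share an atom and leaves out all else in a structure; in size the members go up to 10 non-hydrogen atoms.

The reactant is a neutral open chain of seven non-hydrogen atoms, with two carbon-nitrogen double bonds and one carbon-carbon double bond. C8 carries a methyl group, a double bond to a nitrogen that bears one hydrogen, and a single bond to C5. C5 holds a methylene end through a double bond and is singly bonded to N6. N6 carries a double bond to C7, a second methylene end, and bears no formal charge. C8 and N6 are separated by C5 in the drawing, so the two atoms of the new bond are both neighbours of C5, which is also an atom of the bond that breaks. In the product, the new C8-N6 bond gives N6 three neighbours, C5, C7 and C8, and a formal positive charge. C5, with C5-C8 lost, holds N6 and its methylene end and bears a formal negative charge. The two formal charges stand on directly bonded atoms.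

The two barriers told here count from the minimum at the reactant end of the path; in this class one molecule passes through the saddle point; all at B3LYP-D3(BJ)/def2-SVP, geometries and harmonic frequencies too, as an ideal gas at 298.15 K and 1 atm. From electronic to Gibbs free energy a barrier adds three changes: zero-point energy, thermal enthalpy, and entropy times minus the temperature. This step's barrier: 75.6 kcal/mol in electronic energy, 73.3 kcal/mol in free energy; the correction is -2.3 kcal/mol. 250 of this class's steps give a median correction of -2.0 kcal/mol; their middle four fifths span -3.3 kcal/mol to -1.3 kcal/mol; the step told here lies inside that range. To estimate a further step of this class, take 2.0 kcal/mol off its electronic barrier and expect to be within 1.3 kcal/mol, as for at least four in five counted steps. What the median correction gives here, 73.6 kcal/mol, misses the computed 73.3 kcal/mol by 0.3 kcal/mol: inside the margin.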